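Start with the bonds that have to be made and broken, and read them off the atom labels in this reaction: `[N-:3]=[N+:6]=[O:7].COC(=O)[C:1]1=[CH:4]C(=O)C=CC1=O>>COC(=O)[C@:1]12C(=O)C=CC(=O)[C@H:4]1[N:3]=[N:6][O:7]2`. The step drawn here, read from left to right, is a 1,3-dipolar cycloaddition of nitrous oxide to an alkene.

Which bonds have to be made? You need two new ones, O7-C1 and N3-C4. Which have to be broken? None outright, as drawn: O7-N6 drops to a single bond, and C1-C4 drops to a single bond. The two nitrogen atoms are joined by a double bond on both sides of the arrow, as drawn.

What are the two molecules? On the left you have nitrous oxide, a chain of three atoms, N3, N6 and O7, with double bonds along it. N3 at one end carries a formal negative charge, N6 in the middle carries a formal positive charge, and O7 at the other end carries no formal charge. Its partner is a quinone, a six-membered carbon ring with two ring carbonyl groups. C1 and C4 are the two carbons of one ring double bond, and each of them is bonded to a ring carbonyl carbon. C1 carries the ester group, a methyl ester, and C4 carries one hydrogen. The ring holds a second double bond, between two unlabelled carbons. That bond, the two ring carbonyl groups and the ester group all stand unchanged on the right of the arrow.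

What do you get? You get a new ring, running C1, O7, N6, N3, C4, fused to the six-membered ring along C1-C4. C1 now bears O7 beside its ester group, C4 now bears N3 beside its hydrogen, and both carbons are drawn as stereocentres. N6 sits inside the new ring between O7 and N3, and no formal charge remains on any atom.

In this class two molecules meet at the saddle point; level, geometries and harmonic frequencies: B3LYP-D3(BJ)/def2-SVP; ideal gases, 298.15 K, 1 atm each; barriers count from the separated molecules. Added here are the changes in zero-point energy and thermal enthalpy and the entropy term, which is minus the temperature times the change in entropy. In electronic energy 26.2 kcal/mol, in free energy 38.0 kcal/mol: this reaction's correction comes to +11.8 kcal/mol. The entropy term alone comes to +11.9 kcal/mol: at the saddle point two molecules move as one unit, and free motion has turned into vibration. Four in five of 76 counted reactions of the class show a correction from +11.7 kcal/mol to +12.3 kcal/mol, median +12.0 kcal/mol; here it lies inside that range. For a further reaction of the class: its electronic barrier plus 12.0 kcal/mol, margin 0.3 kcal/mol: enough in at least four of five counted reactions. Here: 26.2 kcal/mol plus 12.0 kcal/mol makes 38.2 kcal/mol, against 38.0 kcal/mol computed: 0.2 kcal/mol apart, inside the margin.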